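`CC(C)(C)c1ccc[c:2]([N:8]=[N+:3]=[N-:1])[n:9]1>>CC(C)(C)c1ccc[c:2]2[n:8][n:3][n:1][n:9]12`

`c1cc(-c2ccoc2)[n:9][c:2]([N:8]=[N+:3]=[N-:1])c1>>c1cc(-c2ccoc2)[n:9]2[n:1][n:3][n:8][c:2]2c1`

One class holds both reactions shown: taken from left to right as drawn, either one is an azide-tetrazole ring closure.

Both reactions share one core: on the left-hand side stands a pyridine ring whose ring nitrogen N9 is bonded to C2, and C2 carries an azide chain, attached through N8 and running through N3 to the terminal N1. That chain bears the formal charges, positive on N3 and negative on N1, and these are drawn on the left-hand side alone. On the right-hand side of each reaction stands a neutral bicyclic molecule, a five-membered tetrazole ring fused to the six-membered ring. In the tert-butyl member and the 3-furyl member alike, the right-hand side has one bond that the left-hand side lacks: N9-N1, the new bond, joins the terminal atom of the chain to the ring nitrogen. No drawn bond is lost. C2-N8, a single bond on the left-hand side, gains double-bond character as a bond of the new ring, and N3-N1 becomes a ring bond. The one group changed is the substituent: a tert-butyl group in the tert-butyl member, a 3-furyl group in the 3-furyl member. It is bonded to the ring carbon on the far side of N9 from C2. That carbon is next to N9 on both sides of each reaction, and the group stands on no atom whose bonds change.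

One definition serves both members: right-hand side less left-hand side, taken between the reactant and the product, each at its lowest located minimum; gas phase and electronic energy are common to the four reaction energies; two reaction energies within 1.0 kcal/mol of each other are too close to call; otherwise the more negative one is named as the lower; the structures of reactants and products were optimised once, at B3LYP-D3(BJ)/def2-SVP, and both levels use them.

The tert-butyl member has a reaction energy of 2.5 kcal/mol at B3LYP/def2-SVP, the 3-furyl member one of 1.4 kcal/mol; the two differ by 1.1 kcal/mol, with the 3-furyl member the lower.

The reaction energies at B3LYP-D3(BJ)/def2-SVP are 0.9 kcal/mol (the tert-butyl member) and 0.0 kcal/mol (the 3-furyl member), 0.9 kcal/mol from each other: no lower member is named.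

The 3-furyl member's reaction energy less the tert-butyl member's equals the energy of an exchange on paper, in which the 3-furyl member's reaction runs forwards and the tert-butyl member's backwards.

The step from B3LYP/def2-SVP to B3LYP-D3(BJ)/def2-SVP changes the reaction energy of the tert-butyl member by -1.6 kcal/mol and that of the 3-furyl member by -1.4 kcal/mol: the difference goes from -1.1 kcal/mol to -0.9 kcal/mol, a change of 0.2 kcal/mol.

For 447 counted pairs from 391 reactions of the class, the median sizes are 0.7 kcal/mol for the shift of a reaction energy and 0.1 kcal/mol for the change of a difference; in eight pairs out of ten the change stays at 0.1 kcal/mol or less; 166 pairs can be ranked at B3LYP/def2-SVP, and at B3LYP-D3(BJ)/def2-SVP the ranking is unchanged in 159, reversed in none and lost, as too close, in 7; this pair was itself counted for the class.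

If a further pair from the class is to be judged, take the difference at B3LYP-D3(BJ)/def2-SVP to be its value at B3LYP/def2-SVP: within 0.1 kcal/mol of that value eight times out of ten; the ranking is kept in 159 of 166 ranked pairs; for a single reaction energy the median shift is 0.7 kcal/mol: at least twice a difference's 0.1 kcal/mol; whether either level is right in itself, these counts do not say.

In this pair the difference changes by 0.2 kcal/mol, outside the rule's 0.1 kcal/mol; the ranking that can be given at B3LYP/def2-SVP, with the 3-furyl member lower, is too close to call at B3LYP-D3(BJ)/def2-SVP.

How often such an estimate holds was counted on some computed cases of the class; for further cases it may hold less often.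

For steps of this kind the more reliable ωB97M-V/def2-TZVP puts the reaction energy about 6 kcal/mol lower than B3LYP-D3(BJ)/def2-SVP does, which would make it about -5 kcal/mol for the tert-butyl member and about -6 kcal/mol for the 3-furyl member. In electronic energy the step for the tert-butyl member is therefore downhill, not uphill.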